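`Fc1cccc([C:4]([C:2]2=[C:6]([CH3:8])CCC2)=[O:5])c1>>Fc1cccc(/[C:4](=[C:2]2\CCC[C:6]2=[CH2:8])[OH:5])c1`

`CC(C)C[C:4]([C:2]1=[C:6]([CH3:8])CCC1)=[O:5]>>CC(C)C/[C:4](=[C:2]1\CCC[C:6]1=[CH2:8])[OH:5]`

Each of the two reactions drawn here, read from left to right, is a [1,5] sigmatropic shift of hydrogen from a methyl group, cis to the carbonyl group, to the oxygen of an enone or enal, giving a dienol.

One group differs between the two reactants, the one on C4: a 3-fluorophenyl ring in the 3-fluorophenyl member, an isobutyl chain in the isobutyl member. Everything else in the drawings is shared. Each reactant is a ketone on a cyclopentene: the five-membered ring carries the double bond C6-C2, C2 bears the carbonyl carbon C4 with its oxygen O5, and C6 bears the methyl carbon C8 with one of its hydrogens named H8. In the 3-fluorophenyl member, C4 is bonded straight to a benzene ring carbon, and the fluorine stands meta to that bond. In the isobutyl member, C4 is bonded to the methylene end of the chain, which runs on to a carbon with two methyl groups. In both reactions one bond forms and one breaks: H8-O5 forms and H8-C8 breaks. Between those two ends, C8-C6 rises to a double bond, C6-C2 drops to a single bond, C2-C4 rises to a double bond and C4-O5 drops to a single bond. The varied group sits on C4, which keeps its three neighbours and stands next to O5, the atom that takes the new bond to H8. C8, the atom that gives up H8, is three bonds from C4, through C2 and C6. Each product is a dienol: the ring stays five-membered, C8 is an exocyclic methylene on C6, C2 is double-bonded to C4 outside the ring, and C4 carries the hydroxyl group O5-H8 beside its 3-fluorophenyl or isobutyl group.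

Both members' barriers are counted from the reactant at its lowest located minimum; gaps of 1.0 kcal/mol or less are left uncalled; each structure is the one optimised at B3LYP-D3(BJ)/def2-SVP, whatever the level of its energy; the numbers compared are electronic energies in the gas phase.

At B3LYP/def2-SVP the calculation gives 27.8 kcal/mol for the 3-fluorophenyl member and 30.9 kcal/mol for the isobutyl member: the two lie 3.1 kcal/mol apart, and the 3-fluorophenyl member has the lower barrier.

At B3LYP-D3(BJ)/def2-SVP, the 3-fluorophenyl member has a barrier of 28.1 kcal/mol and the isobutyl member one of 30.0 kcal/mol: the 3-fluorophenyl member has the lower barrier, by 1.9 kcal/mol.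

Between B3LYP/def2-SVP and B3LYP-D3(BJ)/def2-SVP the two barriers move by +0.3 kcal/mol (the 3-fluorophenyl member) and -0.9 kcal/mol (the isobutyl member); taken as the isobutyl member's barrier less the 3-fluorophenyl member's, the gap is +3.1 kcal/mol at B3LYP/def2-SVP and +1.9 kcal/mol at B3LYP-D3(BJ)/def2-SVP, a move of 1.2 kcal/mol.

Across 148 counted pairs of 120 reactions in this class, by size, the median move is 0.3 kcal/mol for a barrier and 0.1 kcal/mol for a gap, and eight gaps of ten move by 0.5 kcal/mol or less; the order that is called at B3LYP/def2-SVP, in 57 pairs, stands at B3LYP-D3(BJ)/def2-SVP in 47, is turned round in none and is too close to call in 10; this pair is one of those counted.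

With a further pair of the class in view, carry the gap over from B3LYP/def2-SVP to B3LYP-D3(BJ)/def2-SVP unchanged and allow 0.5 kcal/mol, which covers eight cases of ten; against a gap's 0.1 kcal/mol, a barrier's own median move is 0.3 kcal/mol: twice as much or more; these numbers are on the change of level alone, not on how true either level is.

This pair's own move of the gap, 1.2 kcal/mol, lies beyond the 0.5 kcal/mol that covers eight cases of ten; the pair's order holds: the 3-fluorophenyl member has the lower barrier at B3LYP/def2-SVP and at B3LYP-D3(BJ)/def2-SVP.

How often such an estimate holds was counted on some computed cases of the class; for further cases it may hold less often.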